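`N[O:2][C:8](=O)[NH:9][CH:6]=O`

Which bonds have to be made and broken among O2, C6, C8 and N9? Here is the step as drawn: `N[O:2][C:8](=O)[NH:9][CH:6]=O>>O=[C:8]=[NH:9].N[O:2][CH:6]=O`. The bonds that change in this step: a carbon-oxygen bond forms, a carbon-nitrogen bond breaks, a carbon-oxygen bond breaks and a carbon-nitrogen single bond becomes a double bond; the members of its class, steps that start from one molecule, drawn from two public data sets and recomputed here, share this pattern. The class takes in which changing bonds share an atom and leaves out all else in a structure; in size the members go up to 10 non-hydrogen atoms.

What is the molecule you start from? It is an open chain with no ring in it. At one end an amino group is bonded to O2, and O2 is bonded to C8. C8 is a carbonyl carbon: it bears a doubly bonded oxygen and is joined to N9. N9 carries one hydrogen and links on to C6, the carbon of a formyl group, which bears a doubly bonded oxygen and one hydrogen.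

What has to happen at these atoms? In the same step, C6-O2 forms, N9-C6 breaks, C8-O2 breaks and N9-C8 rises to a double bond. And the reacting atoms at the saddle point? O2, C8, N9 and C6 form a ring of four atoms there.

What do you get? Two molecules. One is isocyanic acid, where C8 now bears two double bonds, one to N9 and one to its oxygen. In the other, C6 bears O2 where it bore N9.

One level throughout, B3LYP-D3(BJ)/def2-SVP, gas phase, geometries and harmonic frequencies included; in this class one molecule passes through the saddle point; each barrier is taken from the minimum at the reactant end of the path. Zero-point energy is what a molecule's vibrations keep at absolute zero; a barrier takes in its change from starting point to saddle point. This step's barrier is 56.0 kcal/mol in electronic energy and 53.6 kcal/mol with zero-point energy: a correction of -2.4 kcal/mol. Counted over 134 of the class's steps, the correction has a median of -3.2 kcal/mol; the middle four fifths reach from -4.0 kcal/mol to -2.3 kcal/mol; the step told here lies inside that range. With 3.2 kcal/mol taken off, the electronic barrier met the barrier with zero-point energy within 0.9 kcal/mol in at least four of five counted steps; the same serves for a further step of the class. For this step the median correction gives 52.8 kcal/mol, the computed barrier 53.6 kcal/mol: a gap of 0.8 kcal/mol, inside the margin.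

How often such an estimate holds was counted on some computed cases of the class; for further cases it may hold less often.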